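`CC(C)(C)/[CH:1]=[CH:4]/[CH2:3][N:5]=[N+:8]=[N-:7]>>CC(C)(C)[C@@H:1]([CH:4]=[CH2:3])[N:7]=[N+:8]=[N-:5]`

`FC(F)(F)c1cccc(/[CH:1]=[CH:4]/[CH2:3][N:5]=[N+:8]=[N-:7])c1>>FC(F)(F)c1cccc([C@@H:1]([N:7]=[N+:8]=[N-:5])[CH:4]=[CH2:3])c1`

As drawn, from left to right, either reaction is a [3,3]-sigmatropic shift of an allylic azide (Winstein rearrangement).

The tert-butyl member and the 3-(trifluoromethyl)phenyl member differ in one group, the one on C1. The rest of the two starting materials is the same: a three-carbon allyl chain running C1, C4, C3, with a trans double bond between C1 and C4 and an azide on the methylene carbon C3. The azide is a chain of three nitrogens, N5, N8 and N7, joined to C3 through N5, with N7 as its free end. In the tert-butyl member, C1 carries a carbon that bears three methyl groups. In the 3-(trifluoromethyl)phenyl member, C1 carries a benzene ring, and the trifluoromethyl group stands on that ring at the meta position, two ring bonds away from the ring carbon attached to C1.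

In both reactions one bond forms and one breaks: N7-C1 forms and N5-C3 breaks. In the same step, C3-C4 rises to a double bond and C4-C1 drops to a single bond. The changed group therefore sits directly on a reacting atom, the carbon that takes the new bond to nitrogen. Each product is a branched allylic azide: C1 holds its group, a hydrogen, the azide through N7, and a vinyl group made of C4 and C3, with C3 as a methylene end. N5 is now the free end of the azide.

The two barriers have the same kind of zero: the reactant at its lowest located minimum; no structure is optimised anew for the other kind of energy: geometries and harmonic frequencies are those of B3LYP-D3(BJ)/def2-SVP; the level B3LYP-D3(BJ)/def2-SVP and the gas phase apply to every barrier here; gaps of 1.0 kcal/mol or less are left uncalled; 298.15 K and 1 atm, ideal gas, are the conditions of the free energies.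

The barriers in electronic energy are 23.5 kcal/mol for the tert-butyl member and 25.6 kcal/mol for the 3-(trifluoromethyl)phenyl member; the gap is 2.1 kcal/mol, and the lower barrier is the tert-butyl member's.

In free energy the barrier is 24.1 kcal/mol for the tert-butyl member and 25.9 kcal/mol for the 3-(trifluoromethyl)phenyl member: the two lie 1.8 kcal/mol apart, and the tert-butyl member has the lower barrier.

The barriers move by +0.6 kcal/mol for the tert-butyl member and by +0.3 kcal/mol for the 3-(trifluoromethyl)phenyl member between electronic energy and free energy; taken as the 3-(trifluoromethyl)phenyl member's barrier less the tert-butyl member's, the gap is +2.1 kcal/mol in electronic energy and +1.8 kcal/mol in free energy, a move of 0.3 kcal/mol.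

Among 106 counted pairs that 82 reactions of the class form, 0.1 kcal/mol is the median size of a barrier's move and 0.3 kcal/mol that of a gap's; eight of ten gaps move by 0.6 kcal/mol or less; among the 92 pairs with a called gap in electronic energy the order is the same in free energy for 87, the other way round for none and too close to call for 5; this pair is among those counted.

Where a further pair of the class comes in, the gap in free energy is usually found within 0.6 kcal/mol of the gap in electronic energy; a barrier's own median move, 0.1 kcal/mol, does not exceed a gap's 0.3 kcal/mol; these numbers leave aside how near the harmonic treatment comes to the truth.

The gap of this pair moves by 0.3 kcal/mol, which lies within the 0.6 kcal/mol that covers eight cases of ten; and the order stands: the lower barrier is the tert-butyl member's in electronic energy and in free energy.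

How often such an estimate holds was counted on some computed cases of the class; for further cases it may hold less often.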